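Look at the alkene `CC(C)/[CH:8]=[CH:7]\C`: C8 carries an isopropyl group, C7 a methyl group, and the two groups stand cis across the double bond. Its partner is `[N-:2]=[N+:4]=[O:9]`, with N2 at one end, O9 at the other and N4 in the middle. The whole step reads `[N-:2]=[N+:4]=[O:9].CC(C)/[CH:8]=[CH:7]\C>>CC(C)[C@H:8]1[O:9][N:4]=[N:2][C@H:7]1C`. Which bonds must form? O9-C8 and N2-C7 form, and the product closes a ring of five atoms: O9, N4, N2, C7 and C8.

The step drawn here, read from left to right, is a 1,3-dipolar cycloaddition of nitrous oxide to an alkene.

What would you expect from these structures alone? The forecaster reasoned that nitrous oxide was a reluctant partner, stable in its linear form. It reasoned that the molecule would have to bend before both ends could bond. It expected poorly matched frontier orbitals, and it judged that alkyl groups on the alkene would give no real electronic help. The isopropyl group on C8 should stand where O9 would approach, and that should push the barrier up. The forecaster reasoned that the product would gain two sigma bonds at the cost of two pi bonds. It expected a step that would run downhill, held back by the weak nitrogen-oxygen bond of the ring.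

So how high is the barrier? The setting, unless another is named: electronic energy, ωB97M-V/def2-TZVP//B3LYP-D3(BJ)/def2-SVP, the gas phase, with a barrier measured from the separated molecules. The climb comes out as a barrier of 28.0 kcal/mol at ωB97M-V/def2-TZVP//B3LYP-D3(BJ)/def2-SVP in the gas phase, in electronic energy, above the separated molecules. Concerning that climb, the blind forecast of 30.0 kcal/mol for the barrier in electronic energy above the separated molecules at ωB97M-V/def2-TZVP//B3LYP-D3(BJ)/def2-SVP in the gas phase turned out 2.0 kcal/mol too high, which counts as a hit.

From where do you start counting? You may also start from the complex of the two partners, a minimum of its own at the reactant end of the path. The calculation then has a barrier of 30.5 kcal/mol at ωB97M-V/def2-TZVP//B3LYP-D3(BJ)/def2-SVP in the gas phase, in electronic energy, above the complex of the two partners.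

Now keep the geometries and change the method. On the geometries optimised at B3LYP-D3(BJ)/def2-SVP, the saddle point's and those of the minima on both sides, the barrier in electronic energy above the separated molecules in the gas phase comes to 22.4 kcal/mol at B3LYP-D3(BJ)/def2-SVP, 25.8 kcal/mol at B3LYP-D3(BJ)/def2-TZVP, 23.2 kcal/mol at PBE0-D3(BJ)/def2-SVP, 27.2 kcal/mol at ωB97X-D/def2-SVP and 28.0 kcal/mol at ωB97M-V/def2-TZVP. What does each change do on its own? For the basis set, in electronic energy in the gas phase, the change from B3LYP-D3(BJ)/def2-SVP to B3LYP-D3(BJ)/def2-TZVP//B3LYP-D3(BJ)/def2-SVP raises the barrier, counted from the separated molecules, by 3.4 kcal/mol. With the functional changed instead, in electronic energy in the gas phase, the change from B3LYP-D3(BJ)/def2-SVP to ωB97X-D/def2-SVP//B3LYP-D3(BJ)/def2-SVP raises the barrier, counted from the separated molecules, by 4.8 kcal/mol. And for the remaining functional, in electronic energy in the gas phase, the change from B3LYP-D3(BJ)/def2-SVP to PBE0-D3(BJ)/def2-SVP//B3LYP-D3(BJ)/def2-SVP moves the barrier, counted from the separated molecules, by 0.8 kcal/mol: the two values count as about the same.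

Where does the step lead? The blind forecast of -12.0 kcal/mol for the reaction energy in electronic energy between the separate, relaxed molecules of the two sides at ωB97M-V/def2-TZVP//B3LYP-D3(BJ)/def2-SVP in the gas phase turned out 1.9 kcal/mol too high, which counts as a hit. The calculation has a reaction energy of -13.9 kcal/mol at ωB97M-V/def2-TZVP//B3LYP-D3(BJ)/def2-SVP in the gas phase, in electronic energy, between the separate, relaxed molecules of the two sides. The path shows a reaction energy of -11.6 kcal/mol at ωB97M-V/def2-TZVP//B3LYP-D3(BJ)/def2-SVP in the gas phase, in electronic energy, between the minima at the two ends of the path. The same path shows a reaction energy of -5.1 kcal/mol at B3LYP-D3(BJ)/def2-SVP in the gas phase, in electronic energy, between the minima at the two ends of the path.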